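Notes to self on `C[C:7]#[CH:2].CC(C)(C)[S:6][OH:3]>>CC(C)(C)[S@:6]([C:7](C)=[CH2:2])=[O:3]`.

To make: C2-H3 and C7-S6; to break: O3-H3. As drawn, from left to right, this step is a syn addition of a sulfenic acid to an alkyne over five centres, giving the vinyl sulfoxide.

The alkyne is propyne: C2 is its terminal carbon and carries one hydrogen, while C7 is its internal carbon and carries the methyl group. The other molecule is tert-butyl sulfenic acid, with S6 bonded to the tert-butyl group and to O3, and O3 bonded to H3. H3 passes from O3 to C2, which ends as a methylene end with two hydrogens. The new C7-S6 bond puts S6 and the methyl group on one carbon. C2-C7 is drawn triple in propyne and double in the product. In the product, O3 is drawn doubly bonded to S6, and S6, bearing the tert-butyl group, C7 and O3, is drawn as a stereocentre.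

Barriers are heights above the separated molecules; all barriers rest on electronic energies from B3LYP-D3(BJ)/def2-SVP; no structure was relaxed in a solvent model: each such model acts on the gas-phase geometries as they are. This step has a barrier of 8.3 kcal/mol in the gas phase and one of 9.9 kcal/mol in a conductor-like polarizable continuum model of toluene: a change of +1.6 kcal/mol. Looking at all 338 counted steps of this class, the median of the shifts is +1.8 kcal/mol, and +1.4 kcal/mol to +2.1 kcal/mol is the span of eight in ten; this step is one of the counted; it lies within that span. For a further step that belongs to this class, its barrier in the gas phase plus 1.8 kcal/mol stands for the one in the conductor-like model of toluene, plus or minus 0.4 kcal/mol, the span's greatest distance from the median; the margin takes up the spread of the shift: how near a continuum model comes to a real solvent is another matter. For the step at hand, 8.3 kcal/mol plus 1.8 kcal/mol gives 10.1 kcal/mol, and the calculation in the conductor-like model of toluene has 9.9 kcal/mol; the gap, 0.2 kcal/mol, lies inside the margin; had nothing been added, 1.6 kcal/mol would lie between the two.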